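Here is the forecaster's first thought: two molecules, each with a group that should drain electron density. Which two? Look at them yourself: `C[N-:7][N+:1]#[C:9]C(F)(F)F.CCC(=O)[C:4](C)=[CH2:6]>>CCC(=O)[C@:4]1(C)[C:9](C(F)(F)F)=[N:1][N:7](C)[CH2:6]1`. The step drawn here, read from left to right, is a 1,3-dipolar cycloaddition of a nitrile imine to an alkene. Partner A is `C[N-:7][N+:1]#[C:9]C(F)(F)F`, which bears N1, N7 and C9, and partner B is `[CH2:6]=[C:4](C)C(=O)CC`, which bears C4 and C6.

Read the drawing with me. N7 carries a methyl group, N1 sits in the middle of the chain, and C9 carries the trifluoromethyl group. On the other side, C6 is a bare methylene end, while C4 bears a methyl group and the ketone. What must change? C9-C4 forms and N7-C6 forms, so a ring of five atoms closes: C4, C9, N1, N7 and C6. C4-C6 drops to a single bond, and C9-N1 goes from triple to double. In the drawn product C4 has four carbon neighbours.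

What would you make of that with nothing else in hand? The forecaster thought that the trifluoromethyl group should make partner A electron-poor and that the ketone should do the same to partner B. It reasoned that such a pairing would be polarized strongly in neither direction, so the barrier should not be very low. How about the two contacts? The forecaster argued that the quaternary centre forming at C4 should keep C9-C4 the longer contact. It reasoned that the terminal carbon C6 should let N7 come closer. And where should the saddle point sit? The forecaster reasoned that two strong sigma bonds replacing two pi bonds should release a great deal of energy, so the saddle point should sit early with long forming bonds.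

Now open the calculation and stand at the saddle point. At C4 the optimised structure has a C9-C4 distance of 2.43 Å at the transition state; the forecast of 2.45 Å for C9-C4 came out 0.02 Å too long, which counts as a hit. At C6 it has an N7-C6 distance of 2.32 Å; the forecast of 2.20 Å for N7-C6 came out 0.12 Å too short, which counts as a hit. For scale, the path ends with a C9-C4 distance of 1.54 Å at the product end of the path and an N7-C6 distance of 1.46 Å.

What motion carries the system across? The calculation finds a single imaginary frequency of 298i cm-1. C9-C4 makes up 45% of the stretching of the two forming bonds in the imaginary mode.

How far have the bonds come? A word on the yardstick: bond orders are Wiberg bond orders in the IAO basis, at B3LYP-D3(BJ)/def2-SVP. The new contacts show C9-C4 with a bond order of 0.20 at the transition state and N7-C6 with a bond order of 0.24. The two forming bonds have made 22% of their change in bond order on average. The bonds already present show C9-N1 with a bond order of 2.02, C4-C6 with a bond order of 1.61 and N7-N1 with a bond order of 1.53. At the transition state, N7-C6 and C9-C4 are about equally far along, and along the path the bonds change in one stage. The blind forecast that the transition state would be early holds: this is an early transition state.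

Now the frontier orbitals, which you can set side by side. Partner A has the HOMO of partner A at -7.0 eV at B3LYP-D3(BJ)/def2-SVP and the LUMO of partner A at -1.4 eV at B3LYP-D3(BJ)/def2-SVP. Partner B has the HOMO of partner B at -6.8 eV at B3LYP-D3(BJ)/def2-SVP and the LUMO of partner B at -1.5 eV at B3LYP-D3(BJ)/def2-SVP. The gap from the HOMO of partner A to the LUMO of partner B at B3LYP-D3(BJ)/def2-SVP, 5.5 eV, and the gap from the HOMO of partner B to the LUMO of partner A at B3LYP-D3(BJ)/def2-SVP, 5.4 eV, are about the same.

What does all this cost? Here the level is ωB97M-V/def2-TZVP//B3LYP-D3(BJ)/def2-SVP in the gas phase, energies are told in electronic energy and a barrier is measured from the separated molecules, save where something else is named. Deforming the molecules into their saddle-point shapes has a price: the electronic distortion energy of partner A at B3LYP-D3(BJ)/def2-SVP in the gas phase, 10.6 kcal/mol, is larger than that of partner B, 5.0 kcal/mol. Against that price the partners offer an electronic interaction energy of -15.3 kcal/mol between the two distorted partners at the transition state at B3LYP-D3(BJ)/def2-SVP in the gas phase. Across the whole step the calculation reports a reaction energy that comes to -70.8 kcal/mol between the separate, relaxed molecules of the two sides, in electronic energy at ωB97M-V/def2-TZVP//B3LYP-D3(BJ)/def2-SVP in the gas phase.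

And the height of the pass? The calculation gives a barrier of 6.6 kcal/mol above the separated molecules, in electronic energy at ωB97M-V/def2-TZVP//B3LYP-D3(BJ)/def2-SVP in the gas phase. The blind forecast of 13.0 kcal/mol for the barrier in electronic energy above the separated molecules at ωB97M-V/def2-TZVP//B3LYP-D3(BJ)/def2-SVP in the gas phase came out 6.4 kcal/mol too high.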